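`C=[C:7]([N:5]=[C:6](N)N)[O:8]N`

Two amino groups sit on C6, a methylene end sits on C7, and O8 carries an amino group of its own: you can read all of that off the step as drawn, `C=[C:7]([N:5]=[C:6](N)N)[O:8]N>>C=[C:7]=[N:5][C:6](N)(N)[O:8]N`. Steps of two public data sets, computed anew, with the same pattern of forming, breaking and order-changing bonds between the same elements make up its class.

What is the reactant, then? It is an open chain with no ring and no formal charge. C7 stands at its centre, doubly bonded to the methylene carbon and singly bonded to both N5 and O8. N5 links C7 to C6, and the link from N5 to C6 is drawn as a double bond, so C6 bears three nitrogens in all: N5 and the two amino groups. O8 links C7 to the nitrogen of its amino group through a single nitrogen-oxygen bond.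

Which bonds have to change? Go across the arrow and check each partner of the reacting atoms. O8 is attached to C7 on the left and to C6 on the right: C7-O8 breaks and C6-O8 forms. Two further bonds keep their atoms and change their order: C6-N5 drops to a single bond and C7-N5 rises to a double bond. The nitrogen-oxygen bond stays intact through the step.

How many atoms take part in the reorganisation? Four: C6, N5, C7 and O8. At the saddle point these reacting atoms form a ring of four atoms.

And what is new in the product? It is again an open chain with no formal charge. C7 now bears two double bonds, one to the methylene carbon and one to N5, and C6 now bears four single bonds, to N5, to O8 and to its two amino groups.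

On geometries from B3LYP-D3(BJ)/def2-SVP throughout: electronic energies in the gas phase, with barriers from the minimum at the reactant end of the path. The barrier of this step: 53.1 kcal/mol at M06-2X/def2-TZVP; 49.4 kcal/mol at ωB97M-V/def2-TZVP; the move, -3.7 kcal/mol. In its class, 72 steps computed alike, the same change comes to -3.7 kcal/mol in the median and to between -4.5 kcal/mol and -2.5 kcal/mol in eight of ten: this step lies inside that span. Add the class's median to a barrier at M06-2X/def2-TZVP: in eight of ten or more of these steps the sum lay within 1.2 kcal/mol of the barrier at ωB97M-V/def2-TZVP; on a next step of the class allow for as much. On this step itself 53.1 kcal/mol with the median added gives 49.4 kcal/mol, 0.0 kcal/mol from the 49.4 kcal/mol at ωB97M-V/def2-TZVP: within that allowance; taken as it is, the barrier at M06-2X/def2-TZVP misses that at ωB97M-V/def2-TZVP by 3.7 kcal/mol; this step is one of the 72 steps counted.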